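At the reactant end of the path lie two molecules, a sulfine carrying an isopropyl group and an alkene carrying a methyl group and a furan ring, and the step between them is drawn as `CC(C)/[CH:4]=[S+:6]/[O-:2].C/[CH:1]=[CH:9]/c1ccco1>>CC(C)[C@@H:4]1[S:6][O:2][C@@H:9](c2ccco2)[C@@H:1]1C`. The step drawn here, read from left to right, is a 1,3-dipolar cycloaddition of a sulfine (a thiocarbonyl oxide) to an alkene.

Read the left side atom by atom. C4 bears the isopropyl group and one hydrogen, and it is doubly bonded to S6. S6 bears the formal positive charge, and O2, attached to S6, bears the formal negative charge. On the other molecule, C1 bears the methyl group and C9 bears the furan ring, and C1 and C9 share a double bond. The right side holds a five-membered ring of C4, S6, O2, C9 and C1. Two bonds form to close it: C4-C1 forms between the two carbon ends, and O2-C9 forms between the oxygen and the carbon that bears the furan ring. C1-C9 drops to a single bond, and C4-S6 drops to a single bond as well. Open are where the transition state lies, how high it stands, and whether the two new bonds change together.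

Two conventions come in here. Energies are given in electronic energy at B3LYP-D3(BJ)/def2-SVP in the gas phase, unless something else is named, and a barrier is counted from the complex of the two partners. This step's numbers are for its endo transition state, which lies above the exo one. Endo and exo go by the alkene's methyl group here, and not by its aryl group. The bond orders are of Wiberg's kind, in the IAO basis.

Where along the path does the transition state lie? The transition state comes at 40% of the stretch of the path in which the bonds change. Judged by how far the bond changes have come, the transition state is early. The two bonds to look at there are C4-C1 and O2-C9: 40% into the stretch of the path in which the bonds change, the electronic energy at B3LYP-D3(BJ)/def2-SVP in the gas phase stands at 16.8 kcal/mol above the complex of the two partners; C4-C1 is 2.10 Å long (bond order 0.46), O2-C9 is 2.40 Å long (0.22).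

How high is the transition state above the complex of the two partners? The calculation gives a barrier in electronic energy above the complex of the two partners at B3LYP-D3(BJ)/def2-SVP in the gas phase that comes to 16.8 kcal/mol. Right beside it stands a barrier in electronic energy above the complex of the two partners at ωB97M-V/def2-TZVP//B3LYP-D3(BJ)/def2-SVP in the gas phase that comes to 25.6 kcal/mol.

Which of the two new bonds has come further at the transition state? C4-C1 is further along than O2-C9 at the transition state.

And do C4-C1 and O2-C9 change together or one after the other? Along the path C4-C1 changes before O2-C9. C4-C1 is half changed at 42% of the stretch of the path in which the bonds change, and O2-C9 is half changed at 68% of that stretch. The path has a single stage.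

Then the look goes to the same two bonds, C4-C1 and O2-C9, once again: 75% into the stretch of the path in which the bonds change, the electronic energy at B3LYP-D3(BJ)/def2-SVP in the gas phase stands at 1.1 kcal/mol above the complex of the two partners; C4-C1 is 1.62 Å long (bond order 0.92), O2-C9 is 2.03 Å long (0.56). The point at 75% of that stretch is not the path's end: its energy stands 27.7 kcal/mol above the minimum at the product end of the path. The step comes with a reaction energy of -26.6 kcal/mol in electronic energy between the minima at the two ends of the path at B3LYP-D3(BJ)/def2-SVP in the gas phase. The def2-SVP basis is too small for the bonds of oxidised sulfur. With the geometries unchanged, a better level, ωB97M-V/def2-TZVP, gives this step a reaction energy of -23.0 kcal/mol.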